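`C/[N:1]=[N+:6](\C)[N-:2]C(=O)C(F)(F)F.c1cc([C:5]#[CH:8])co1>>C[N:1]1[N:6](C)[N:2](C(=O)C(F)(F)F)[C:5](c2ccoc2)=[CH:8]1`

`COC(=O)[N-:2]/[N+:6](C)=[N:1]/C.c1cc([C:5]#[CH:8])co1>>COC(=O)[N:2]1[N:6](C)[N:1](C)[CH:8]=[C:5]1c1ccoc1`

The two reactions drawn here belong to one class: read from left to right, each is a 1,3-dipolar cycloaddition of an azimine to an alkyne.

The single change between the two structures is the group on N2: the trifluoroacetyl member carries a trifluoroacetyl group there, a carbonyl carbon bearing a trifluoromethyl group, and the methoxycarbonyl member carries a methoxycarbonyl group, a carbonyl carbon bearing a methoxy group. Everything else is drawn alike in both members. Each azimine is an open chain of three nitrogens, N1, N6 and N2. N1 carries a methyl group and is double-bonded to N6; N6 carries a second methyl group and the formal positive charge; N2 carries the formal negative charge. The partner in both members is the same alkyne, a furan ring bearing an ethynyl group: C5 is the alkyne carbon attached to the furan ring, and C8 is the terminal carbon with its hydrogen. Two bonds form in each reaction, N1-C8 and N2-C5, and no bond breaks. N1-N6 drops to a single bond, and C8-C5 goes from a triple bond to a double bond. The changed group stands directly on N2, an atom that takes a new bond. Each product is a five-membered ring of N1, N6, N2, C5 and C8, with a double bond between C5 and C8, methyl groups on N1 and N6, the furan ring on C5 and the member's own group on N2.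

The zero of both barriers is the separated molecules; the energies in both media rest on the geometries optimised in the gas phase; all barriers here are electronic energies from one level, B3LYP-D3(BJ)/def2-SVP; no lower barrier is named where the two lie within 1.0 kcal/mol.

The trifluoroacetyl member comes to a barrier of 6.7 kcal/mol in the gas phase, the methoxycarbonyl member to one of 5.3 kcal/mol; the methoxycarbonyl member's is the lower by 1.4 kcal/mol.

In a conductor-like polarizable continuum model of toluene one finds a barrier of 8.9 kcal/mol for the trifluoroacetyl member and of 7.9 kcal/mol for the methoxycarbonyl member; with 1.0 kcal/mol between the two, the barriers are too close to call.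

The barriers move by +2.2 kcal/mol for the trifluoroacetyl member and by +2.6 kcal/mol for the methoxycarbonyl member between the gas phase and the conductor-like model of toluene; the gap between the two, counted as the methoxycarbonyl member's barrier less the trifluoroacetyl member's, changes from -1.4 kcal/mol to -1.0 kcal/mol, by 0.4 kcal/mol.

Taking the counted pairs of the class together, 532 pairs of 359 reactions, 2.0 kcal/mol is the median size of a barrier's move and 0.6 kcal/mol that of a gap's; eight of ten gaps move by 1.2 kcal/mol or less; counted over the 355 pairs whose gap is called in the gas phase: the same order in the conductor-like model of toluene in 325, the other order in 2, too close to call in 28; the count holds this pair too.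

As for a further pair of this class, the gap in the conductor-like model of toluene is estimated as the gap in the gas phase, plus or minus 1.2 kcal/mol in eight cases of ten; against a gap's 0.6 kcal/mol, a barrier's own median move is 2.0 kcal/mol: twice as much or more; what is counted is how the change of medium carries through a pair, not the error of the continuum model.

The gap of this pair moves by 0.4 kcal/mol, which lies within the 1.2 kcal/mol of eight in ten; the order of the two is called in the gas phase and too close to call in the conductor-like model of toluene.

How often such an estimate holds was counted on some computed cases of the class; for further cases it may hold less often.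

On the same geometries the more reliable ωB97M-V/def2-TZVP gives gas-phase barriers of 15.8 kcal/mol for the trifluoroacetyl member and 11.1 kcal/mol for the methoxycarbonyl member. In toluene, by the same solvent shifts as above, they become 18.0 kcal/mol for the trifluoroacetyl member and 13.7 kcal/mol for the methoxycarbonyl member, so there the methoxycarbonyl member has the lower barrier.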